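Trust only the drawing at first: `CC(C)[C:5](=[O:2])[CH:8]=[C:4]=[O:3].C[C:9]#[CH:10]>>CC(C)[c:5]1[o:2][cH:10][c:9](C)[c:4](=[O:3])[cH:8]1`. An isopropyl group sits on C5, which also carries the ketone oxygen O2. Next to C5 stands C8 with its one hydrogen, and beyond C8 lies the ketene carbon C4 with its oxygen O3. In the partner `[CH:10]#[C:9]C`, a methyl group sits on C9 and a hydrogen on C10. Two bonds must form, O2-C10 and C4-C9. In the drawing C5-C8 rises to a double bond, while O2-C5 and C8-C4 each drop to a single bond and C9-C10 drops from a triple to a double bond. The ring of `Cc1coc(C(C)C)cc1=O` has six atoms. The step drawn here, read from left to right, is a [4+2] cycloaddition of an alpha-oxoketene with an alkyne to a 4H-pyran-4-one.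

The forecaster pictured O2, C5, C8 and C4 as one conjugated unit. The forecaster reasoned that C4 was the strongly electrophilic site, so the alkyne should reach it first. It reasoned that O2 was a weak nucleophile and C10 a poor acceptor, so C4-C9 should change before O2-C10. The forecaster concluded that both bonds would be partly present at the saddle point, so the path should run in a single stage. The transition state should lie central on the path. The forecaster reasoned that alkynes were poor partners in this kind of ring closure, and it expected a barrier to match.

The energies come with a convention: barriers are counted from the complex of the two partners; unless something else is named they are given in electronic energy, in the gas phase, at B3LYP-D3(BJ)/def2-SVP. For the bonds, by bond order is meant the Wiberg bond order in the IAO basis, by charge the IAO charge. What do O2-C10 and C4-C9 show on the climb? 25% into the stretch of the path in which the bonds change, the electronic energy at B3LYP-D3(BJ)/def2-SVP in the gas phase stands at 21.0 kcal/mol above the complex of the two partners; O2-C10 is 2.24 Å long (bond order 0.14), C4-C9 is 2.24 Å long (0.22). Where does the transition state lie? The transition state comes at 32% of the stretch of the path in which the bonds change. The blind forecast that the transition state would be central does not hold: judged by how far the bond changes have come at the transition state, 24% on average (under 40% early, over 60% late), the transition state is early; the per cent of the stretch says where it lies on the way, which is another measure.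

How high is that saddle point? The calculation gives a barrier in electronic energy above the complex of the two partners at ωB97M-V/def2-TZVP//B3LYP-D3(BJ)/def2-SVP in the gas phase that comes to 28.3 kcal/mol. Beside it stands a barrier in electronic energy above the complex of the two partners at B3LYP-D3(BJ)/def2-SVP in the gas phase that comes to 21.7 kcal/mol. The blind forecast of 25.0 kcal/mol for the barrier in electronic energy above the complex of the two partners at B3LYP-D3(BJ)/def2-SVP in the gas phase came out 3.3 kcal/mol too high.

What of O2-C10 and C4-C9 on the way down? 49% into the stretch of the path in which the bonds change, the electronic energy at B3LYP-D3(BJ)/def2-SVP in the gas phase stands at 17.1 kcal/mol above the complex of the two partners; O2-C10 is 2.05 Å long (bond order 0.41), C4-C9 is 1.92 Å long (0.55). At 49% of that stretch the path is not yet at its end: the energy there lies 75.6 kcal/mol above the minimum at the product end of the path. Next comes a reaction energy in electronic energy between the minima at the two ends of the path at B3LYP-D3(BJ)/def2-SVP in the gas phase that comes to -58.5 kcal/mol. The blind forecast that the path would run in one stage holds: the path runs in one stage. The forecast that C4-C9 would change before O2-C10 along the path has the numbers leaning its way: they put C4-C9 ahead, though not by enough on every measure for a firm call.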